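The forecaster's first thought on seeing `COC(=O)[C:4](C)=[N+:3]=[N-:2].FC[C:9]#[CH:7]>>COC(=O)[C@:4]1(C)[N:3]=[N:2][C:9](CF)=[CH:7]1` was of a new ring. As drawn, from left to right, this step is a 1,3-dipolar cycloaddition of a diazo compound to an alkyne. Partner A is `COC(=O)[C:4](C)=[N+:3]=[N-:2]`, which bears N2, N3 and C4, and partner B is `[CH:7]#[C:9]CF`, which bears C7 and C9. Read off the drawing, C4 carries the ester group and a methyl group, C9 carries the fluoromethyl group, and C7 carries only hydrogen. Two bonds form, C4-C7 and N2-C9, and the ring of the product holds C4, N3, N2, C9 and C7. In the product C7-C9 is drawn as a double bond, N3-N2 as a double bond and C4-N3 as a single bond.

The forecaster reasoned that C4 would be the nucleophilic end of the dipole. It reasoned that C7 would be the electrophilic end of the triple bond because the fluoromethyl group on C9 would polarise that bond toward C7. The forecaster concluded that the C4-C7 contact would run in front and that N2-C9 would trail it, since N2 would be the weaker nucleophilic end and C9 the more substituted carbon. It expected a clearly uneven geometry at the transition state, with both distances still long and N2-C9 the longer. The alkyne was expected to be scarcely bent, and the forecaster concluded that the transition state would lie early. For the barrier, the forecaster judged the dipole to be moderately deactivated, and it thought the fluoromethyl group would activate the alkyne only mildly. The quaternary centre forming at C4 should cost some energy, and the strong new bonds and the ring closure should pay part of it back. The binding in the complex of the two partners would have to be surrendered on the climb as well.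

The calculation takes up these questions in turn, beginning with the geometry. It locates a saddle point with a single imaginary frequency of 454i cm-1. Across the carbon ends, the optimised structure has C4-C7 measuring 2.18 Å at the transition state. The forecast of 2.30 Å for C4-C7 came out 0.12 Å too long, which counts as a hit. At the other end of the dipole it has N2-C9 measuring 2.31 Å. The forecast of 2.60 Å for N2-C9 came out 0.29 Å too long. For comparison, the ring of the product comes with C4-C7 measuring 1.50 Å at the product end of the path and N2-C9 measuring 1.43 Å.

Lengths alone leave the electronic side of the question open. For what follows, charges are IAO charges and bond orders are Wiberg bond orders in the IAO basis, at B3LYP-D3(BJ)/def2-SVP. Along the path the bonds change in one stage. The new contacts carry a C4-C7 bond order of 0.32 at the transition state and an N2-C9 bond order of 0.25. Inside the partners the computed structure has a C4-N3 bond order of 1.23, a C7-C9 bond order of 2.52 and an N3-N2 bond order of 2.30. C4-C7 stands at 32% of its change in bond order, and N2-C9 stands at 23% of its change in bond order. On average the two forming bonds stand at 28% of their change in bond order. The same structure carries a synchronicity of 0.85 at the transition state. The blind forecast that the transition state would be early holds: the transition state is early.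

Charge moves between the molecules as well: partner A has given up 0.09 e of charge at the transition state, and partner B has taken up 0.09 e of charge at the transition state. Between the frontier orbitals of the two partners, the gap from the HOMO of partner B to the LUMO of partner A at B3LYP-D3(BJ)/def2-SVP, 6.0 eV, is smaller than the gap from the HOMO of partner A to the LUMO of partner B at B3LYP-D3(BJ)/def2-SVP, 6.5 eV.

The energies come last. For these, here the level is ωB97M-V/def2-TZVP//B3LYP-D3(BJ)/def2-SVP in the gas phase, energies are told in electronic energy and a barrier is measured from the complex of the two partners, save where something else is named. Reshaping the two molecules has its price: the electronic distortion energy of partner A at B3LYP-D3(BJ)/def2-SVP in the gas phase, 19.1 kcal/mol, is larger than that of partner B, 8.5 kcal/mol. Against that price stands an electronic interaction energy of -16.7 kcal/mol between the two distorted partners at the transition state at B3LYP-D3(BJ)/def2-SVP in the gas phase. For the whole step, the path has a reaction energy that comes to -46.7 kcal/mol in electronic energy between the minima at the two ends of the path at ωB97M-V/def2-TZVP//B3LYP-D3(BJ)/def2-SVP in the gas phase. The final question is the height of the climb from the complex. On the geometries optimised at B3LYP-D3(BJ)/def2-SVP, the saddle point's and those of the minima on both sides, the barrier in electronic energy above the complex of the two partners in the gas phase comes to 17.5 kcal/mol at B3LYP-D3(BJ)/def2-SVP, 18.0 kcal/mol at B3LYP-D3(BJ)/def2-TZVP, 19.6 kcal/mol at M06-2X/6-311+G(d,p), 19.0 kcal/mol at M06-2X/6-31G(d) and 18.8 kcal/mol at ωB97M-V/def2-TZVP. The blind forecast of 20.0 kcal/mol for the barrier in electronic energy above the complex of the two partners at ωB97M-V/def2-TZVP//B3LYP-D3(BJ)/def2-SVP in the gas phase came out 1.2 kcal/mol too high, which counts as a hit.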